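Which bonds change in `O=C1CCC[C:8](Cl)=[CH:2]1.C[C:4](=[O:1])[O:9][OH:3]>>O=C1CCC[C@:8]2(Cl)[C@H:2]1[O:3]2.C[C:4]([OH:1])=[O:9]`, and how far does its barrier differ from one calculation to the next?

Start with the bonds, taken by their labels. C2-O3, C8-O3 and H3-O1 form, and O3-H3 and O3-O9 break, all in the same step. That makes three new bonds and two lost ones.

Now look at where these atoms sit as drawn. The ring compound is a six-membered ketone with a carbon-carbon double bond between C2 and C8. C2 carries one hydrogen and is joined to the carbonyl carbon, while C8 carries the chlorine and is joined to a methylene group of the ring. The other partner is peracetic acid. Its C4 carries a methyl group, a double bond to O1 and a single bond to O9, and O9 is joined to O3, which bears H3.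

Let us trace the atoms through the step. O3 parts from O9 and ends up bonded to both C2 and C8, so a three-membered ring of C2, C8 and O3 closes on the six-membered ring. The product is an epoxide with the chlorine still on C8, and C2-C8 drops to a single bond. H3 passes from O3 to O1, C4-O1 drops to a single bond, and O9-C4 rises to a double bond. What comes away is acetic acid, with O1 as its hydroxyl oxygen and O9 as its carbonyl oxygen.

All of this passes through one saddle point, and its height is your second question.

No structure was relaxed in a solvent: each number there rests on single points at the gas-phase geometries and is set against the gas phase; energies are electronic, at B3LYP-D3(BJ)/def2-SVP, the barrier counted from the complex of the two partners; 0.5 kcal/mol or less counts as about the same.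

The step that carries O3 over to C2 and C8 has a barrier of 25.8 kcal/mol in the gas phase.

In the conductor-like model acetonitrile lowers the barrier by 2.9 kcal/mol and toluene lowers it by 1.5 kcal/mol.

In SMD acetonitrile lowers the barrier by 2.2 kcal/mol and toluene lowers it by 1.2 kcal/mol.

Between the conductor-like model and SMD the barrier differs most for acetonitrile: by 0.7 kcal/mol, SMD's being the higher.

The charges are IAO charges.

The named atoms are C2 and C8 of the ring double bond, O3 and O9 of the peroxide link, H3 on O3, and C4 and O1 of the acid's carbonyl group; at them C2-O3, C8-O3 and H3-O1 form, O3-H3 and O3-O9 break, C2-C8 and C4-O1 drop to single bonds, and O9-C4 rises to a double bond.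

Signs aside, the named atoms bear 0.26 e more charge at the transition state than at the reactant end of the path.

In every 100 steps computed alike whose named atoms bear over 0.10 e more charge, signs aside, at the transition state, acetonitrile in the conductor-like model lowers the barrier in 64, raises it in 16 and leaves it about the same in 20: this step belongs to the 64 with the lower barrier; in SMD acetonitrile lowers this step's barrier.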